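`C=C/[CH:6]=[N+:5](/C)[O-:7].FC(F)C[C:3]#[CH:9]>>C=C[C@@H:6]1[N:5](C)[O:7][C:3](CC(F)F)=[CH:9]1`

`C/[N+:5]([O-:7])=[CH:6]/C1CC1.FC(F)C[C:3]#[CH:9]>>C[N:5]1[O:7][C:3](CC(F)F)=[CH:9][C@@H:6]1C1CC1`

As drawn, from left to right, either reaction is a 1,3-dipolar cycloaddition of a nitrone to an alkyne.

The vinyl member and the cyclopropyl member share one alkyne and one nitrone core. The alkyne has its triple bond between the terminal carbon C9, which bears a hydrogen, and C3, which carries a methylene group attached to a carbon with two fluorine atoms and one hydrogen. In the nitrone core, C6 is double-bonded to N5 and bears a hydrogen; N5 carries a methyl group and a formal positive charge, and O7, bonded to N5, carries a formal negative charge. Two new bonds form, C6-C9 and O7-C3. The C6-N5 double bond drops to a single bond, and C9-C3 changes from a triple to a double bond. The one group that is changed stands on C6, an atom that gains a bond: the vinyl member has a two-carbon vinyl group there, and the cyclopropyl member has a three-membered carbon ring attached through one of its carbons. Each product is a neutral five-membered ring of O7, N5, C6, C9 and C3, with the fluorinated chain on C3, the methyl group on N5 and a stereocentre at C6.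

The zero of both barriers is the separated molecules; no structure is optimised anew in the solvent model: the geometries are the gas-phase ones; the kind of energy and the level stay the same throughout: electronic energy, at B3LYP-D3(BJ)/def2-SVP; two barriers that lie 1.0 kcal/mol or less apart count as too close to call.

The vinyl member comes to a barrier of 7.3 kcal/mol in the gas phase, the cyclopropyl member to one of 4.8 kcal/mol: the cyclopropyl member has the lower one, by 2.5 kcal/mol.

In a conductor-like polarizable continuum model of acetonitrile the barrier is 12.4 kcal/mol for the vinyl member and 10.1 kcal/mol for the cyclopropyl member, a gap of 2.3 kcal/mol with the cyclopropyl member as the lower.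

From the gas phase to the conductor-like model of acetonitrile the vinyl member's barrier moves by +5.1 kcal/mol and the cyclopropyl member's by +5.3 kcal/mol; the cyclopropyl member's barrier less the vinyl member's makes a gap of -2.5 kcal/mol before the change and of -2.3 kcal/mol after, a move of 0.2 kcal/mol.

Across 266 counted pairs of 274 reactions in this class, barriers move by 4.0 kcal/mol in the median, gaps by 0.4 kcal/mol, each taken without its sign; in eight of ten pairs the gap moves by 0.8 kcal/mol at most; among the 183 pairs with a called gap in the gas phase the order is the same in the conductor-like model of acetonitrile for 162, the other way round for 1 and too close to call for 20; the count holds this pair too.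

Should a further pair of this class come up, carry the gap over from the gas phase to the conductor-like model of acetonitrile unchanged and allow 0.8 kcal/mol, which covers eight cases of ten; a barrier by itself moves by 4.0 kcal/mol in the median, at least twice as far as a gap (0.4 kcal/mol); none of these numbers says how accurate the continuum model is.

The gap of this pair moves by 0.2 kcal/mol, which lies within the 0.8 kcal/mol of eight in ten; the cyclopropyl member has the lower barrier in the gas phase and in the conductor-like model of acetonitrile alike: the order holds.

How often such an estimate holds was counted on some computed cases of the class; for further cases it may hold less often.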